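We start with the ring: at the saddle point five reacting atoms form it, and we draw them from `COC(=O)[CH:3]=[N+:7]=[N-:5].Clc1ccc(C[C:9]#[CH:2])cc1>>COC(=O)[C@@H:3]1[N:7]=[N:5][C:9](Cc2ccc(Cl)cc2)=[CH:2]1`. Going round, we have C3, N7, N5, C9 and C2. C3 bears the ester group and a hydrogen, and it is bonded to N7, which is bonded in turn to the terminal N5. C2 is the terminal carbon of the triple bond, and C9 carries the methylene group linked to the chlorinated benzene ring. Two bonds form, C3-C2 and N5-C9. C3-N7 drops to a single bond, and C2-C9, triple on the left, is double on the right.

The step drawn here, read from left to right, is a 1,3-dipolar cycloaddition of a diazo compound to an alkyne.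

We optimise the saddle point and the minima on both sides at B3LYP-D3(BJ)/def2-SVP, and every other level is a single point on those geometries. How high is the saddle point above the two molecules? What does each other level give on these structures, and how far does each number stand from the one at the geometry's own level?

For everything that comes, the level is B3LYP-D3(BJ)/def2-SVP in the gas phase, the energies are given in electronic energy and a barrier is counted from the separated molecules, unless something else is named. Our starting number is a 14.3 kcal/mol barrier above the separated molecules, in electronic energy at B3LYP-D3(BJ)/def2-SVP in the gas phase. We take the levels one functional after another, and the opening single point returns a 23.7 kcal/mol barrier above the separated molecules, in electronic energy at B3LYP/6-31G(d)//B3LYP-D3(BJ)/def2-SVP in the gas phase. Two of the levels pair one functional with two basis sets. On the board, the pair begins with a 19.1 kcal/mol barrier above the separated molecules, in electronic energy at M06-2X/6-311+G(d,p)//B3LYP-D3(BJ)/def2-SVP in the gas phase. Its partner brings a 22.1 kcal/mol barrier above the separated molecules, in electronic energy at M06-2X/def2-TZVP//B3LYP-D3(BJ)/def2-SVP in the gas phase. We write beneath them a 17.1 kcal/mol barrier above the separated molecules, in electronic energy at PBE0-D3(BJ)/def2-TZVP//B3LYP-D3(BJ)/def2-SVP in the gas phase. The series closes with an 18.3 kcal/mol barrier above the separated molecules, in electronic energy at ωB97X-D/def2-SVP//B3LYP-D3(BJ)/def2-SVP in the gas phase.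

What about the two ends of the step? We begin again from the geometry's own level, with a reaction energy that comes to -46.9 kcal/mol between the separate, relaxed molecules of the two sides, in electronic energy at B3LYP-D3(BJ)/def2-SVP in the gas phase. The opening single point brings a reaction energy that comes to -43.9 kcal/mol between the separate, relaxed molecules of the two sides, in electronic energy at B3LYP/6-31G(d)//B3LYP-D3(BJ)/def2-SVP in the gas phase. For the pair, we note a reaction energy that comes to -45.9 kcal/mol between the separate, relaxed molecules of the two sides, in electronic energy at M06-2X/6-311+G(d,p)//B3LYP-D3(BJ)/def2-SVP in the gas phase. Beside it goes a reaction energy that comes to -43.0 kcal/mol between the separate, relaxed molecules of the two sides, in electronic energy at M06-2X/def2-TZVP//B3LYP-D3(BJ)/def2-SVP in the gas phase. The board then takes a reaction energy that comes to -51.1 kcal/mol between the separate, relaxed molecules of the two sides, in electronic energy at PBE0-D3(BJ)/def2-TZVP//B3LYP-D3(BJ)/def2-SVP in the gas phase. Our last entry here is a reaction energy that comes to -52.8 kcal/mol between the separate, relaxed molecules of the two sides, in electronic energy at ωB97X-D/def2-SVP//B3LYP-D3(BJ)/def2-SVP in the gas phase.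

Now we return to the barriers and take the shifts in the same order. For the opening level, set against B3LYP-D3(BJ)/def2-SVP, B3LYP/6-31G(d)//B3LYP-D3(BJ)/def2-SVP raises the barrier, counted from the separated molecules, by 9.4 kcal/mol; both barriers are in electronic energy in the gas phase. Turning to the pair, set against B3LYP-D3(BJ)/def2-SVP, M06-2X/6-311+G(d,p)//B3LYP-D3(BJ)/def2-SVP raises the barrier, counted from the separated molecules, by 4.8 kcal/mol; both barriers are in electronic energy in the gas phase. For its partner, set against B3LYP-D3(BJ)/def2-SVP, M06-2X/def2-TZVP//B3LYP-D3(BJ)/def2-SVP raises the barrier, counted from the separated molecules, by 7.8 kcal/mol; both barriers are in electronic energy in the gas phase. One line down the board, set against B3LYP-D3(BJ)/def2-SVP, PBE0-D3(BJ)/def2-TZVP//B3LYP-D3(BJ)/def2-SVP raises the barrier, counted from the separated molecules, by 2.8 kcal/mol; both barriers are in electronic energy in the gas phase. At the end of the series, set against B3LYP-D3(BJ)/def2-SVP, ωB97X-D/def2-SVP//B3LYP-D3(BJ)/def2-SVP raises the barrier, counted from the separated molecules, by 4.0 kcal/mol; both barriers are in electronic energy in the gas phase.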